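`FC(F)(F)[C:4]1=[C:3](C(F)(F)F)[C@@:9]2(c3ccco3)O[C@@H:6]1[CH:1]=[CH:8]2>>FC(F)(F)[c:4]1[c:3](C(F)(F)F)[c:9](-c2ccco2)o[cH:6]1.[CH:8]#[CH:1]`

`COC(=O)C[C@:9]12O[C@H:6]([CH:1]=[CH:8]1)[C:4](C(F)(F)F)=[C:3]2C(F)(F)F>>COC(=O)C[c:9]1o[cH:6][c:4](C(F)(F)F)[c:3]1C(F)(F)F.[CH:8]#[CH:1]`

Each of the two reactions drawn here, read from left to right, is a retro-Diels-Alder loss of an alkyne from a 7-oxanorbornadiene to a furan.

The two structures differ in one group, the substituent on C9: the 2-furyl member carries a furan ring there, joined through a ring carbon, and the (methoxycarbonyl)methyl member carries a methylene that bears a methyl ester. Each reactant is a bicycle, a six-membered carbon ring spanned by one bridging oxygen atom. C9 and C6 are the bridgeheads, and the oxygen is bonded to both. Two carbon bridges join them as well. One runs through C3 and C4, which are double-bonded and each carry a trifluoromethyl group; C3 is attached to C9, and C4 to C6. The other runs through C8 and C1, which are double-bonded and each carry a hydrogen; C8 is attached to C9, and C1 to C6. In both reactions C9-C8 and C6-C1 break, and no bond forms between atoms that were unconnected. C1-C8 becomes the triple bond of ethyne. In the ring that remains, C3-C4 drops to a single bond, while C9-C3 and C4-C6 each rise to a double bond. The changed group sits directly on C9, an atom of the breaking bond C9-C8, and its own atoms take no part in the bond changes as drawn. The products are ethyne and a furan with trifluoromethyl groups on C3 and C4, a hydrogen on C6 and the varied group on C9.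

Both members' barriers are counted from the reactant at its lowest located minimum; each structure is optimised at B3LYP-D3(BJ)/def2-SVP, and the harmonic frequencies are computed on it at the same level; gaps of 1.0 kcal/mol or less are left uncalled; the barriers are given at B3LYP-D3(BJ)/def2-SVP, in the gas phase, all of them; a free energy here means 298.15 K and an ideal gas at 1 atm for every molecule. For the 2-furyl member the barrier in electronic energy is 33.7 kcal/mol, for the (methoxycarbonyl)methyl member it is 36.2 kcal/mol; the 2-furyl member's is the lower by 2.5 kcal/mol. In free energy one finds a barrier of 30.6 kcal/mol for the 2-furyl member and of 31.5 kcal/mol for the (methoxycarbonyl)methyl member; with 0.9 kcal/mol between the two, the barriers are too close to call. Between electronic energy and free energy the two barriers move by -3.1 kcal/mol (the 2-furyl member) and -4.7 kcal/mol (the (methoxycarbonyl)methyl member); the gap, the (methoxycarbonyl)methyl member's barrier less the 2-furyl member's, goes from +2.5 kcal/mol to +0.9 kcal/mol: a move of 1.6 kcal/mol. Among 202 counted pairs that 157 reactions of the class form, barriers move by 3.7 kcal/mol in the median, gaps by 0.2 kcal/mol, each taken without its sign; in eight of ten pairs the gap moves by 0.5 kcal/mol at most; the order that is called in electronic energy, in 95 pairs, stands in free energy in 82, is turned round in none and is too close to call in 13; this pair is one of those counted. Where a further pair of the class comes in, the gap in electronic energy carries over to free energy as it is, within 0.5 kcal/mol in eight cases of ten; the barriers themselves move at least twice as far: 3.7 kcal/mol in the median against 0.2 kcal/mol; how true the harmonic treatment is lies outside these numbers. Worked on this pair: a move of 1.6 kcal/mol, beyond the allowance of 0.5 kcal/mol; the pair's order, called in electronic energy, comes too close to call in free energy.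

How often such an estimate holds was counted on some computed cases of the class; for further cases it may hold less often.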